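Two reactions stand side by side: the 2-fluorophenyl member, `O=[C:7]1[CH2:3][C@@H:9](c2ccccc2F)[O:5]1>>O=[C:7]=[CH2:3].Fc1ccccc1[CH:9]=[O:5]`, and the propyl member, `CCC[C@H:9]1[CH2:3][C:7](=O)[O:5]1>>CCC[CH:9]=[O:5].O=[C:7]=[CH2:3]`.

Taken from left to right as drawn, the one reaction is a [2+2] cycloreversion of a beta-lactone to a ketene and a carbonyl compound and so is the other.

Both reactions have one molecule on the left-hand side, built around the same four-membered ring of C3, C7, O5 and C9. In this ring, C7 carries a carbonyl oxygen and is bonded to C3 and O5, while C9 links C3 and O5. Both have two molecules on the right-hand side: ketene, which holds C3 and C7 with the carbonyl oxygen of C7, and an aldehyde, which holds C9 and O5. Between the two sides, C3-C9 breaks and O5-C7 breaks, which opens the ring. On the right-hand side, C3-C7 has risen to a double bond and C9-O5 has risen to a double bond.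

The one group that is changed is the substituent on C9. In the 2-fluorophenyl member it is a benzene ring, attached through a ring carbon whose neighbour bears the fluorine. In the propyl member it is a straight chain of three carbons, attached through its end carbon. On the left-hand side the group sits directly on C9, an atom whose bonds change, and it is next to C3 and O5. On the right-hand side it sits on C9 as the aldehyde carbon, and the ketene carries neither group.

Either member's reaction energy is a difference between the separate, relaxed molecules of the two sides: right-hand side less left-hand side; reaction energies are ranked with their signs, the more negative being the lower, and not ranked at 1.0 kcal/mol or less apart; what is compared throughout is the reaction energy at B3LYP-D3(BJ)/def2-SVP in the gas phase; neither kind of energy has structures of its own: structures and harmonic frequencies are those of B3LYP-D3(BJ)/def2-SVP; each free energy is that of ideal gases at 1 atm and 298.15 K; one molecule ends as two in both reactions: translation and rotation are gained at the cost of vibration, a gain of entropy that the free energy counts and the electronic energy does not.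

The reaction energies in electronic energy are 28.0 kcal/mol (the 2-fluorophenyl member) and 30.9 kcal/mol (the propyl member); the difference comes to 2.9 kcal/mol, and the lower value belongs to the 2-fluorophenyl member.

In free energy the 2-fluorophenyl member shows a reaction energy of 11.2 kcal/mol, the propyl member one of 13.0 kcal/mol; the two differ by 1.8 kcal/mol, with the 2-fluorophenyl member the lower.

On paper, the propyl member's reaction forwards and the 2-fluorophenyl member's backwards add up to an exchange, whose energy is the propyl member's reaction energy less the 2-fluorophenyl member's.

Between electronic energy and free energy the shifts in reaction energy are -16.8 kcal/mol for the 2-fluorophenyl member, -17.9 kcal/mol for the propyl member; that takes the difference from +2.9 kcal/mol to +1.8 kcal/mol: a change of 1.1 kcal/mol.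

For 170 pairs from 138 reactions of the class, the median shift of a reaction energy is 17.6 kcal/mol in size, the median change of a difference 0.6 kcal/mol; eight in ten differences change by 1.1 kcal/mol or less; a lower member is named in electronic energy in 136 pairs; in free energy that member stays lower in 124, gives way in none, and the call is too close in 12; this pair was itself counted.

Looking ahead to the next pair of this class, carry the difference in electronic energy over unchanged; eight times out of ten the difference in free energy lies within 1.1 kcal/mol of that; the lower member stays the lower in 124 of 136 pairs that can be ranked; for a single reaction energy the median shift is 17.6 kcal/mol, two times the difference's 0.6 kcal/mol or more; the counts compare one setting with the other and give no verdict on the harmonic treatment.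

For this pair the rule is off by 1.1 kcal/mol, a miss within the 1.1 kcal/mol that covers eight pairs in ten; and the 2-fluorophenyl member keeps the lower reaction energy from electronic energy to free energy.

How often such an estimate holds was counted on some computed cases of the class; for further cases it may hold less often.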